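Which bonds change in the step `C[C:2]#[C:7]C.c1ccc2c(c1)O[B:8]([Br:3])O2>>C/[C:2](=[C:7](\C)[Br:3])[B:8]1Oc2ccccc2O1`, and where does this step stand in its class? Two bonds have to be made, C2-B8 and C7-Br3, and one has to be broken, B8-Br3. As drawn, from left to right, this step is a haloboration of an alkyne, boron and the halogen adding to one side over four centres. The left side holds two molecules. One is an alkyne with an unbranched chain of four carbons. C2 and C7 are joined by the triple bond, and each of them carries one methyl group. The other is a boron bromide in which B8 is bonded to Br3 and to two oxygen atoms. Those two oxygens stand on adjacent carbons of a benzene ring, and with B8 they close a five-membered ring fused to that benzene ring. The right side holds one molecule, an alkene. C2-C7 is a double bond there, where the left side has a triple bond. C2 carries its methyl group and B8, which is bonded to C2 and the two oxygens. C7 carries its methyl group and Br3. As drawn, the two methyl groups stand cis across the double bond, and B8 and Br3 stand cis as well. All energies are electronic energies in the gas phase; the two levels differ in how the energy is computed, not in the structures: the geometries are those of B3LYP-D3(BJ)/def2-SVP; a reaction energy is the difference between the separate, relaxed molecules of the two sides. This step's reaction energy is -15.2 kcal/mol at M06-2X/def2-TZVP and -16.8 kcal/mol at ωB97M-V/def2-TZVP; that is a shift of -1.6 kcal/mol. Within the class, over 62 counted steps, the shift has its median at -1.2 kcal/mol; -1.7 kcal/mol to -0.5 kcal/mol holds eight of ten; this step is among those counted and lies inside that span. As to a further step of the class, the estimate of the reaction energy at ωB97M-V/def2-TZVP is the value at M06-2X/def2-TZVP less 1.2 kcal/mol, give or take 0.7 kcal/mol, as far as that span reaches from the median; the margin tells how well the one level can stand in for the other in this class, not how accurate either is. For this step the rule yields -15.2 kcal/mol less 1.2 kcal/mol, that is -16.4 kcal/mol; the calculation at ωB97M-V/def2-TZVP has -16.8 kcal/mol, 0.4 kcal/mol away, inside the margin.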